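Let us start with what our forecaster has in front of it: the structures, the bonds that change and the question asked, with no number from the calculation. Here is the step on the board: `c1(Cl)ccc([C@H]2CC(=NN2C(=O)c2[c:5](O)[cH:6][c:1](Cl)cc2)c2ccc(cc2)OC)cc1.F[C:3](F)F>>O(C)c1ccc(C2=NN([C@@H](c3ccc(cc3)Cl)C2)C(C2=[C:5]([C@H:6]([C:1](C=C2)Cl)[C:3](F)(F)F)O)=O)cc1`. In the substrate, C6 is the ring carbon that carries hydrogen, between C1, which bears chlorine, and C5, which bears the hydroxyl group. C3 belongs to the trifluoromethyl radical, and C6-C3 forms. In the product as drawn, C6 bears hydrogen and the trifluoromethyl group, C1-C6 and C6-C5 drop to single bonds, and the unpaired electron is drawn on C1. The step is an attack of a small carbon radical at a ring carbon of a six-membered aromatic ring.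

The forecaster reasoned that the radical was highly reactive and electrophilic. The forecaster judged that the new bond would be strong enough for a clearly exothermic step. It concluded that the transition state would come early, with a long forming bond. The forecaster thought that the hydroxyl oxygen would make C6 one of the richer positions for such a radical. It expected the oxygen lone pair to stabilise spin on C5. The forecaster reasoned that the chlorine would add mild spin stabilisation and some inductive withdrawal. It assumed that the carbonyl group would slightly deactivate the ring. The forecaster judged that the hydroxyl activation would offset the chlorine and the carbonyl group. It argued that energy counted from separated molecules would carry no free-energy penalty for bringing them together. The forecaster inferred from all this a figure for the barrier and one for C6-C3 at the saddle point.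

Now we need energies. The zero is the isolated molecules, in gas-phase electronic energy. Both geometries and energies were computed with OrbMol v2, which is a neural network potential.

We write down the two sides of the step, with a reaction energy of -24.4 kcal/mol between the separated, relaxed molecules of the two sides. For the saddle point itself we put up a barrier of 2.3 kcal/mol; the blind forecast of 3.0 kcal/mol for the barrier ended up 0.7 kcal/mol too high. The path was traced from one initial conformer.

Now the ring bonds, set side by side in three pictures. On one flank of the attacked carbon we write C1-C6 at 1.38 Å at the reactant end, C1-C6 at 1.40 Å at the saddle and C1-C6 at 1.50 Å at the path's end. On the other flank we write C6-C5 at 1.40 Å at the reactant end, C6-C5 at 1.42 Å at the transition state and C6-C5 at 1.51 Å at the end of the path.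

That leaves the new bond. On the board we add C6-C3 at 1.54 Å at the product end of the path. Beside it stands C6-C3 at 2.21 Å in the transition state, and the guess of 2.30 Å for C6-C3 came out 0.09 Å too long. The potential was built to copy ωB97M-V/def2-TZVPD. A correction fitted to DFT on similar steps raised the energy of the separated reactants by four tenths of a kcal/mol.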